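How far along its path does the saddle point of this step lie, and where does that stand among the steps of its class?

Let us begin at the reactant end of the path, before any bond has started to change. The step, as drawn, is `O=[C:8]1[CH:4]=[C:2](c2ncco2)[C@H:7]1Cl>>O=[C:8]=[CH:4]/[C:2](c1ncco1)=[CH:7]\Cl`. As drawn, from left to right, this step is an electrocyclic ring opening of a cyclobutenone to a vinylketene.

Take the left side of the arrow. The reactant, `O=[C:8]1[CH:4]=[C:2](c2ncco2)[C@H:7]1Cl`, is a cyclobutenone: a four-membered ring of carbon atoms that holds one ketone carbonyl and one carbon-carbon double bond. Now go round that ring by label. C8 is the carbonyl carbon, bonded to its oxygen and to its two ring neighbours, C4 and C7. C4 carries one hydrogen and is double-bonded to C2. C2 carries no hydrogen; its substituent is an oxazole ring, attached through the carbon that stands between the nitrogen and the oxygen of that ring. C7 is bonded to C2 and to C8 and carries one hydrogen and one chlorine. C7 is the stereocentre of the molecule as drawn.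

Now the right side. The product, `O=[C:8]=[CH:4]/[C:2](=[CH:7]\Cl)c1ncco1`, is a ketene with an open chain of four carbons, in the order C8, C4, C2, C7. The oxygen stays on C8, and C8 is double-bonded to C4. C4 still carries its hydrogen and is singly bonded to C2, which still bears the oxazole ring. C2 is double-bonded to C7, and C7 keeps its hydrogen and its chlorine.

Setting the two sides against each other gives the list of bond changes. C8-C7 breaks, and this is the one bond that is lost. C8-C4 rises to a double bond. C2-C7 rises to a double bond. C4-C2 drops to a single bond. No new bond forms between atoms that were unbonded in the reactant.

What does the step bear at its reacting atoms? The carbonyl oxygen stands on C8, at one end of the breaking bond, and the chlorine stands on C7, at the other end. The oxazole ring stands on C2, which neighbours both C4 and C7. C4 bears only its hydrogen.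

A bond's progress is the share made of its change in Wiberg bond order from end to end of the path; the energies, electronic, in the gas phase, at B3LYP-D3(BJ)/def2-SVP, count from the minimum at the reactant end of the path. This step's barrier is 31.4 kcal/mol and its reaction energy -6.0 kcal/mol. The saddle point has C8-C7 at 2.15 Å (bond order 0.39). The breaking bond has come 60% of its way at the saddle point; the 632 steps of its class computed alike show a median of 59%, eight of ten between 56% and 63%: this step lies inside that span. Up to a reaction energy of -1.5 kcal/mol, their median, these steps make up the half with the lower reaction energies, with saddle points at a median of 58%; the other half at 60%: in this class the bonds have come less far at the saddle points of the steps with the lower reaction energies; this step is of the half with the lower reaction energies. Three classes computed alike, in the order of their median reaction energies, each with that median and with the median of how far the bonds have come at its saddle points: 273 steps of the kind a 1,3-dipolar cycloaddition of a nitrile imine to an alkene: -56.0 kcal/mol, 23%; 2,117 steps of the kind a Claisen-type [3,3]-sigmatropic rearrangement of an allyl vinyl or allyl aryl ether, sulfide or amine: -16.3 kcal/mol, 44%; this step's own class, 632 steps: -1.5 kcal/mol, 59%. Eight of ten or more of the steps of this step's class keep within 4 points of its median; allow for as much on a next step of the class; less far the lower that next step's reaction energy.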